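`n1c([nH:1][c:4](c2[nH]nc(C(C)C)c21)=[O:2])Cc1c(cccc1)OC(F)(F)F.[OH2:3]`

O2-H3 and H1-O3 are the bonds to make, and N1-H1 and H3-O3 are the bonds to break, in `n1c([nH:1][c:4](c2[nH]nc(C(C)C)c21)=[O:2])Cc1c(cccc1)OC(F)(F)F.[OH2:3]>>[n:1]1[c:4](c2c(c(n[nH]2)C(C)C)nc1Cc1c(cccc1)OC(F)(F)F)[OH:2].[OH2:3]`. The step is a proton shift from a nitrogen to the oxygen of the carbonyl group beside it, with water carrying the proton.

Now read the drawing. The substrate has a six-membered ring fused to a five-membered ring, and the isopropyl group stands on the five-membered ring. N1 carries H1 and is bonded to C4, which holds the carbonyl oxygen O2. N1 is also bonded to the ring carbon bearing the methylene link to the benzene ring with its trifluoromethoxy group. The water brings O3 with H3. In the product O2 carries the former H3, the former H1 sits on O3, and C4-O2 drops to a single bond.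

That leaves three questions for the transition state. Does H1 stand nearer N1 or O3? Does H3 stand nearer O2 or O3? How much double-bond character does C4-O2 keep?

In the reactant, the calculation shows N1-H1 at 1.02 Å at the path's start and H3-O3 measuring 0.98 Å at the start of the path. Set beside these stand N1-H1 measuring 1.29 Å in the transition state and H3-O3 measuring 1.21 Å at the saddle. On the bonds to make, O2-H3 in the transition structure, 1.22 Å, and H1-O3, 1.21 Å, are about the same. The finished bonds show O2-H3 of length 0.99 Å at the path's product end and H1-O3 measuring 0.98 Å at the product end.

GFN2-xTB provided the bond orders, of Wiberg's kind. How much bond is there on each of these links? The bonds to make carry a bond order of 0.41 for O2-H3 at the transition state and a bond order of 0.46 for H1-O3. The bonds to break carry a bond order of 0.41 for N1-H1 and a bond order of 0.43 for H3-O3. The carbonyl carbon and oxygen share a bond order of 1.35 for C4-O2.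

What does the step cost? OrbMol v2 (a neural network potential) yielded structures and energies. The potential was trained to match ωB97M-V/def2-TZVPD. A small network taught on like steps at the potential's target DFT level adjusted the electronic energies and left the geometries unchanged. For the energies, gas-phase electronic energy is meant, counted from the partners' complex. The climb comes out as an activation barrier of 18.2 kcal/mol. Where does the step finish? The answer is an energy change of 5.7 kcal/mol between the two end minima, the products lying together as one complex. One arrangement and conformer of the partners was followed, and a lower one may exist. Zero-point energy is left out of the electronic energies, and a hydrogen moves in this step.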